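The bonds to make and break stand by their labels in the reaction as drawn: `C[Si](C)(C)C[NH2+:4][BH3-:9].[CH2:7]=[O:8]>>C[Si](C)(C)C[NH:4][BH2:9].[CH3:7][OH:8]`. The step drawn here, read from left to right, is a transfer of two hydrogens from an amine borane to a carbonyl group.

The two bonds to make are H4-O8 and H9-C7, and the two to break are H4-N4 and B9-H9. The molecule on the left is neutral overall but is drawn with formal charges: N4 carries the plus charge and B9 the minus charge. N4 bears four things: B9, H4, a second hydrogen with no label, and a methylene carbon. That methylene carbon is joined to a silicon atom with three methyl groups on it, and this whole trimethylsilylmethyl group stays as drawn. B9 bears N4 and three hydrogens. H9 is one of those three, and the other two carry no label and stay where they are.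

The partner is formaldehyde: C7 carries two hydrogens with no label and a double bond to O8, and O8 carries nothing else. Nitrogen and boron each give up one hydrogen, and the two hydrogens go to the two atoms of the carbonyl group. At the oxygen end, H4-N4 breaks and H4-O8 forms. At the carbon end, B9-H9 breaks and H9-C7 forms. In the same step C7-O8 drops to a single bond.

One product is methanol, with three hydrogens on C7 and a hydrogen on O8. The other is an aminoborane in which N4 bears one hydrogen and B9 bears two, with no formal charge on either atom.

On geometries from B3LYP-D3(BJ)/def2-SVP throughout: electronic energies in the gas phase, with barriers from the complex of the two partners. Counted from the separated molecules this step's barrier at B3LYP/def2-SVP is negative, -0.2 kcal/mol: the two first bind to a complex 9.2 kcal/mol below them, and the saddle point still lies below where they started; so the barriers here count from that complex. Keep basis-set superposition in mind: with a double-zeta basis, partners that sit close use each other's basis functions, so the complex and the saddle point both come out a few kcal/mol too low relative to the separated molecules. -1.8 kcal/mol: by so much this step's barrier moves from B3LYP/def2-SVP, 9.0 kcal/mol, to B3LYP-D3(BJ)/def2-SVP, 7.2 kcal/mol. That move has a median of -1.3 kcal/mol in its class (155 steps computed alike) and runs from -2.3 kcal/mol to -0.7 kcal/mol in eight of ten: this step lies inside that span. A next step of this class computed alike: its barrier at B3LYP/def2-SVP plus the class's median, give or take 1.0 kcal/mol, is what to expect at B3LYP-D3(BJ)/def2-SVP: it held in eight of ten or more of these steps. On this step itself 9.0 kcal/mol with the median added gives 7.7 kcal/mol, 0.5 kcal/mol from the 7.2 kcal/mol at B3LYP-D3(BJ)/def2-SVP: within that allowance; taken as it is, the barrier at B3LYP/def2-SVP misses that at B3LYP-D3(BJ)/def2-SVP by 1.8 kcal/mol; this step is one of the 155 steps counted.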